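Take the step as drawn: `Clc1c[c:1]([N:9]=[N+:4]=[N-:5])[n:3]cn1>>Clc1c[c:1]2[n:9][n:4][n:5][n:3]2cn1`. As drawn, from left to right, this step is an azide-tetrazole ring closure. What sits at the reacting atoms? The reactant `[N-:5]=[N+:4]=[N:9][c:1]1cc(Cl)nc[n:3]1` is a six-membered ring with two ring nitrogens, and C1 of that ring bears the azide group through N9. The chain runs from N9 through N4, which carries the formal positive charge, to the end atom N5, which carries the formal negative charge. Right beside C1 in the ring stands N3, a ring nitrogen bonded to C1 and to one other ring carbon. A chlorine sits two positions along from C1, on the side away from N3. Which bond has to form? You join the end of the chain to the ring nitrogen: N3-N5 forms. What do you get? The product `Clc1c[c:1]2[n:9][n:4][n:5][n:3]2cn1` has a new five-membered ring fused to the six-membered one. In the new ring, C1-N9 gains double-bond character. N3 now bears three ring bonds and shares the fusion with C1, and N4 and N5 carry no formal charge.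

The geometries come from B3LYP-D3(BJ)/def2-SVP; the barriers, electronic energies in the gas phase, count from the reactant at its lowest located minimum. -3.5 kcal/mol: by so much this step's barrier moves from M06-2X/def2-TZVP, 25.2 kcal/mol, to ωB97M-V/def2-TZVP, 21.7 kcal/mol. The moves of 430 steps computed alike in its class have the median -3.4 kcal/mol; eight of ten moves range from -3.6 kcal/mol to -2.9 kcal/mol: this step lies inside that span. What carries over to a next step computed alike is the barrier at M06-2X/def2-TZVP plus the class's median, with an allowance of 0.5 kcal/mol, as an estimate of the barrier at ωB97M-V/def2-TZVP: eight of ten or more of the steps counted came within the allowance. This step itself: 25.2 kcal/mol at M06-2X/def2-TZVP against 21.7 kcal/mol at ωB97M-V/def2-TZVP, 3.5 kcal/mol apart; with the median added 21.8 kcal/mol, 0.1 kcal/mol apart: within the allowance. This step is itself among the 430 steps counted.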